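`FC(F)(F)C1(C(F)(F)F)C[C:5](=[S:4])C1.C[C:6](=[O:7])[O:8][OH:1]`

One position varies in this series: a carbon of a four-membered ring that is separated from the carbon carrying S4 by a methylene group on either side. It bears two identical groups in every member, and the groups tried there are trifluoromethyl, cyanomethyl, formyl and fluoro. The four ring compounds are `FC(F)(F)C1(C(F)(F)F)CC(=S)C1`, `N#CCC1(CC#N)CC(=S)C1`, `O=CC1(C=O)CC(=S)C1` and `FC1(F)CC(=S)C1`. Each of them meets the same peroxy acid, `CC(=O)OO`, and the reaction is the same oxygen transfer throughout. For the trifluoromethyl member it is drawn as `FC(F)(F)C1(C(F)(F)F)C[C:5](=[S:4])C1.C[C:6](=[O:7])[O:8][OH:1]>>FC(F)(F)C1(C(F)(F)F)C[C:5](=[S:4]=[O:1])C1.C[C:6]([OH:7])=[O:8]`.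

The drawing can be read atom by atom. O1 starts on O8 and carries H1; it ends on S4 and has lost that hydrogen. O1-O8 breaks and S4-O1 forms. H1 moves to O7, with O1-H1 breaking and H1-O7 forming. Two bonds therefore form and two break, all in the same step. Within the acid, C6-O7 drops to a single bond and O8-C6 rises to a double bond. The ring itself stays closed, and none of its bonds is drawn as changing. Its former sulfur end now carries a chain of carbon, sulfur and oxygen joined by double bonds, as in `N#CCC1(CC#N)CC(=S=O)C1`, `O=CC1(C=O)CC(=S=O)C1`, `O=S=C1CC(C(F)(F)F)(C(F)(F)F)C1` and `O=S=C1CC(F)(F)C1`. The acid leaves as `CC(=O)O`, the same molecule for all four members.

The varied groups take no part in this bookkeeping, as no bond to them is drawn as changing in any member. Counted along the bonds, the varied ring carbon stands three bonds from S4, and the atom of each group bonded to that ring carbon stands four bonds from S4. As drawn, the members fall into two sets according to that atom. In the trifluoromethyl, cyanomethyl and formyl members it is a carbon; in the fluoro member it is fluorine, sitting directly on the ring carbon. A second grouping goes by what lies beyond the joining atom. Fluorine occurs in the trifluoromethyl and fluoro members, nitrogen in the cyanomethyl member, and a carbon-oxygen double bond in the formyl member. The cyanomethyl member alone has a methylene group between the ring and the multiple bond of its group.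

Three questions stand open. How high is the barrier for each member, and how wide is the spread across the four? Does the reaction energy change from member to member along with the barrier? And how far have the bonds come at the transition state in each member?

The level is ωB97M-V/def2-TZVP//B3LYP-D3(BJ)/def2-SVP in the gas phase, the energies are given in electronic energy and a barrier is counted from the separated molecules, unless something else is named. Beginning with two of the carbon-linked groups, the barrier in electronic energy above the separated molecules at ωB97M-V/def2-TZVP//B3LYP-D3(BJ)/def2-SVP in the gas phase for the trifluoromethyl member, 19.1 kcal/mol, and that for the cyanomethyl member, 18.4 kcal/mol, are about the same. The formyl group, also joined through carbon, comes with a 17.7 kcal/mol barrier in electronic energy above the separated molecules at ωB97M-V/def2-TZVP//B3LYP-D3(BJ)/def2-SVP in the gas phase for the formyl member. With fluorine on the ring carbon, the calculation has an 18.7 kcal/mol barrier in electronic energy above the separated molecules at ωB97M-V/def2-TZVP//B3LYP-D3(BJ)/def2-SVP in the gas phase for the fluoro member. The four barriers span a range of 1.4 kcal/mol between the lowest and the highest value of the barrier in electronic energy above the separated molecules at ωB97M-V/def2-TZVP//B3LYP-D3(BJ)/def2-SVP in the gas phase in the series.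

Now the whole transformation, member by member. The trifluoromethyl group gives a reaction energy of -45.2 kcal/mol in electronic energy between the separate, relaxed molecules of the two sides at ωB97M-V/def2-TZVP//B3LYP-D3(BJ)/def2-SVP in the gas phase for the trifluoromethyl member. Beside it stands a reaction energy of -46.0 kcal/mol in electronic energy between the separate, relaxed molecules of the two sides at ωB97M-V/def2-TZVP//B3LYP-D3(BJ)/def2-SVP in the gas phase for the cyanomethyl member. The two remaining groups come with a reaction energy of -45.9 kcal/mol in electronic energy between the separate, relaxed molecules of the two sides at ωB97M-V/def2-TZVP//B3LYP-D3(BJ)/def2-SVP in the gas phase for the formyl member, and then with a reaction energy of -46.3 kcal/mol in electronic energy between the separate, relaxed molecules of the two sides at ωB97M-V/def2-TZVP//B3LYP-D3(BJ)/def2-SVP in the gas phase for the fluoro member.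

Where on the path does the saddle point lie? Bond orders are Wiberg bond orders in the IAO basis, at B3LYP-D3(BJ)/def2-SVP. In these terms, the transition state is early in all four members. On average the four forming and breaking bonds stand at 31% of their change in bond order at the transition state of the trifluoromethyl member, and on average the four forming and breaking bonds stand at 30% of their change in bond order at the transition state of the cyanomethyl member. On average the four forming and breaking bonds stand at 29% of their change in bond order at the transition state of the formyl member, and on average the four forming and breaking bonds stand at 29% of their change in bond order at the transition state of the fluoro member.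

The new bond at S4 comes next, as one quantity across the series. S4-O1 has made 42% of its change in bond order at the transition state of the trifluoromethyl member, and S4-O1 has made 42% of its change in bond order at the transition state of the cyanomethyl member. S4-O1 has made 41% of its change in bond order at the transition state of the formyl member, and S4-O1 has made 38% of its change in bond order at the transition state of the fluoro member. The same bond can also be read as a distance. The optimised structures show S4-O1 measuring 2.08 Å at the transition state of the trifluoromethyl member and S4-O1 measuring 2.09 Å at the transition state of the cyanomethyl member. The remaining two show S4-O1 measuring 2.11 Å at the transition state of the formyl member and S4-O1 measuring 2.13 Å at the transition state of the fluoro member.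

How evenly do the four bonds change? The computed values are a synchronicity of 0.63 at the transition state of the trifluoromethyl member and a synchronicity of 0.64 at the transition state of the cyanomethyl member. Beside these stand a synchronicity of 0.60 at the transition state of the formyl member and a synchronicity of 0.64 at the transition state of the fluoro member.

A single member can then be read bond by bond. In the formyl member, the bonds at the moving hydrogen and the leaving oxygen stand in a definite relation: at the transition state of the formyl member, O1-O8 is further along than O1-H1. For the two bonds that hold O1 in the fluoro reactant, O1-O8 has made 52% of its change in bond order at the transition state of the fluoro member, and O1-H1 has made 6% of its change in bond order. On the receiving side of the hydrogen, H1-O7 has made 20% of its change in bond order, and at the transition state of the fluoro member, O1-O8 is further along than H1-O7.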